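Which ring neighbour does the formyl group move to in this molecule?

Begin with the drawing, `C[C@:2]1([CH:3]=O)[CH:5]=[CH:4][CH:8]=[C:9]1C(=O)C(F)(F)F`. The ring has five carbons: C2, C5, C4, C8 and C9. C2 carries a methyl group and the formyl group, whose carbon is C3. The ring neighbours of C2 are C5, which bears a hydrogen, and C9, which bears the trifluoroacetyl group. The ring double bonds are C5-C4 and C8-C9.

Two paths leave this structure, and on both of them C3-C2 breaks. One is the shift onto the substituted carbon, drawn as `C[C@:2]1([CH:3]=O)[CH:5]=[CH:4][CH:8]=[C:9]1C(=O)C(F)(F)F>>C[C:2]1=[CH:5][CH:4]=[CH:8][C@@:9]1(C(=O)C(F)(F)F)[CH:3]=O`. Here C3-C9 forms, C2-C5 and C8-C4 rise to double bonds, and C9-C8 and C4-C5 drop to single bonds. The other is the shift away from the group, drawn as `C[C@:2]1([CH:3]=O)[CH:5]=[CH:4][CH:8]=[C:9]1C(=O)C(F)(F)F>>C[C:2]1=[C:9](C(=O)C(F)(F)F)[CH:8]=[CH:4][C@@H:5]1[CH:3]=O`. Here C3-C5 forms, C2-C9 and C4-C8 rise to double bonds, and C5-C4 and C8-C9 drop to single bonds.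

Compare the two products. In `C[C:2]1=[CH:5][CH:4]=[CH:8][C@:9]1([CH:3]=O)C(=O)C(F)(F)F` C9 holds both the formyl and the trifluoroacetyl group. In `C[C:2]1=[C:9](C(=O)C(F)(F)F)[CH:8]=[CH:4][C@@H:5]1[CH:3]=O` C5 carries the formyl group and a hydrogen, and the trifluoroacetyl group stays on C9, now doubly bonded to C2.

The forecaster reasoned that the formyl group would meet just a hydrogen at C5. The forecaster pictured two carbonyl groups around one emerging quaternary centre on the way to C9. The forecaster thought that the trifluoroacetyl group would also lose its conjugation with the diene once C9 turned tetrahedral. The forecaster argued that any electronic help from that group would be shared by both paths and that the cost at the receiving carbon would fall on the shift onto C9. The forecaster expected that the shift away from the group would have the lower barrier, and it guessed at the gap as well.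

What follows is electronic energy at ωB97M-V/def2-TZVP on geometries from B3LYP-D3(BJ)/def2-SVP in the gas phase wherever nothing else is named, with each barrier counted from the reactant at its lowest located minimum. The blind forecast that the shift away from the group path would have the lower barrier holds: the barrier in electronic energy above the reactant at its lowest located minimum at ωB97M-V/def2-TZVP//B3LYP-D3(BJ)/def2-SVP in the gas phase on the shift away from the group path, 14.6 kcal/mol, is lower than that on the shift onto the substituted carbon path, 16.5 kcal/mol. As to the size of the separation, the blind forecast of 3.0 kcal/mol for the gap by which the shift away from the group path would lie below the other, both barriers taken in electronic energy above the reactant at its lowest located minimum at ωB97M-V/def2-TZVP//B3LYP-D3(BJ)/def2-SVP in the gas phase, came out 1.1 kcal/mol too large, which counts as a hit.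

In the calculation, the barrier in electronic energy above the reactant at its lowest located minimum at ωB97M-V/def2-TZVP//B3LYP-D3(BJ)/def2-SVP in the gas phase of the shift onto the substituted carbon path lies 1.9 kcal/mol above that of the shift away from the group path, and the shift away from the group path is favoured over the shift onto the substituted carbon path, of the paths computed.

Now the transition states. By bond order is meant the Wiberg bond order in the IAO basis, at B3LYP-D3(BJ)/def2-SVP. How far has the new bond from C3 come on each path? In the optimised structures, C3-C5 stands at 45% of its change in bond order at the transition state of the shift away from the group path, while C3-C9 stands at 46% of its change in bond order at the transition state of the shift onto the substituted carbon path. The transition state is central in both paths. The two paths are about the same in the mean share of their change in bond order that the two forming and breaking bonds have made, the share of its change in bond order that C3-C2 has made and the synchronicity, all at the transition state.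

Turning to the two products, the reaction energy in electronic energy between the separate, relaxed molecules of the two sides at ωB97M-V/def2-TZVP//B3LYP-D3(BJ)/def2-SVP in the gas phase on the shift onto the substituted carbon path, 5.2 kcal/mol, is higher than that on the shift away from the group path, 0.8 kcal/mol.

At the level that supplied the geometries, the barrier in electronic energy above the reactant at its lowest located minimum at B3LYP-D3(BJ)/def2-SVP in the gas phase on the shift onto the substituted carbon path, 16.3 kcal/mol, is higher than that on the shift away from the group path, 14.4 kcal/mol.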